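`CC(C)[c:1]1[n:7][n:8](C)[c:3](=O)[o:5]1`

Look at what sits on the ring as drawn. An isopropyl group stands on C1, a methyl group stands on N8, and C3 carries a doubly bonded oxygen. The ring has five atoms. What happens to it? Here is the step: `CC(C)[c:1]1[n:7][n:8](C)[c:3](=O)[o:5]1>>CC(C)[C:1]#[N+:7][N-:8]C.O=[C:3]=[O:5]`. The step drawn here, read from left to right, is a loss of carbon dioxide from a 1,3,4-oxadiazol-2(3H)-one to a nitrile imine. The drawing tells you that C1-O5 breaks and N8-C3 breaks.

What would you guess from the structures alone? The forecaster reasoned that a ring of this kind would need strong heating to split. It expected the strong N8-C3 bond to contribute most to the climb. Now think about where the step ends. Carbon dioxide should be a very stable product, but the nitrile imine should be a reactive dipole of high energy. The forecaster concluded that the electronic energy should climb from reactant to products.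

So how high is the climb in the calculation? The level is ωB97M-V/def2-TZVP//B3LYP-D3(BJ)/def2-SVP in the gas phase and the energies are given in electronic energy, unless something else is named; a barrier is counted from the reactant at its lowest located minimum. The calculation arrives at a barrier in electronic energy above the reactant at its lowest located minimum at ωB97M-V/def2-TZVP//B3LYP-D3(BJ)/def2-SVP in the gas phase that comes to 58.9 kcal/mol. The blind forecast of 42.0 kcal/mol for the barrier in electronic energy above the reactant at its lowest located minimum at ωB97M-V/def2-TZVP//B3LYP-D3(BJ)/def2-SVP in the gas phase came out 16.9 kcal/mol too low.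

Where does your count begin, though? You have a second zero here, since the path opens from a minimum of its own. Counted that way, you get a barrier in electronic energy above the minimum at the reactant end of the path at ωB97M-V/def2-TZVP//B3LYP-D3(BJ)/def2-SVP in the gas phase that comes to 58.8 kcal/mol.

Now hold the geometries still and change the level. What do you see? With the saddle point and the minima on both sides kept as optimised at B3LYP-D3(BJ)/def2-SVP, the barrier in electronic energy above the reactant at its lowest located minimum in the gas phase comes to 53.7 kcal/mol at B3LYP-D3(BJ)/def2-SVP, 50.7 kcal/mol at B3LYP-D3(BJ)/def2-TZVP, 56.5 kcal/mol at M06-2X/6-311+G(d,p), 58.0 kcal/mol at PBE0-D3(BJ)/def2-TZVP and 58.9 kcal/mol at ωB97M-V/def2-TZVP. Take the shifts one at a time: set against B3LYP-D3(BJ)/def2-SVP, B3LYP-D3(BJ)/def2-TZVP//B3LYP-D3(BJ)/def2-SVP lowers the barrier, counted from the reactant at its lowest located minimum, by 3.0 kcal/mol, both in electronic energy in the gas phase. Next, set against B3LYP-D3(BJ)/def2-SVP, M06-2X/6-311+G(d,p)//B3LYP-D3(BJ)/def2-SVP raises the barrier, counted from the reactant at its lowest located minimum, by 2.8 kcal/mol, both in electronic energy in the gas phase, and set against B3LYP-D3(BJ)/def2-SVP, PBE0-D3(BJ)/def2-TZVP//B3LYP-D3(BJ)/def2-SVP raises the barrier, counted from the reactant at its lowest located minimum, by 4.3 kcal/mol, both in electronic energy in the gas phase.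

And what if a solvent surrounds the molecule? With the first solvent, going from the gas phase to a conductor-like polarizable continuum model of acetonitrile at B3LYP-D3(BJ)/def2-SVP, in electronic energy, lowers the barrier, counted from the reactant at its lowest located minimum, by 4.8 kcal/mol, and going from the gas phase to the SMD (solvation model based on density) continuum model of acetonitrile at B3LYP-D3(BJ)/def2-SVP, in electronic energy, lowers the barrier, counted from the reactant at its lowest located minimum, by 3.8 kcal/mol. With the second, going from the gas phase to a conductor-like polarizable continuum model of toluene at B3LYP-D3(BJ)/def2-SVP, in electronic energy, lowers the barrier, counted from the reactant at its lowest located minimum, by 2.4 kcal/mol, and going from the gas phase to the SMD (solvation model based on density) continuum model of toluene at B3LYP-D3(BJ)/def2-SVP, in electronic energy, lowers the barrier, counted from the reactant at its lowest located minimum, by 1.7 kcal/mol.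

Where does the step lead? The path shows a reaction energy in electronic energy between the minima at the two ends of the path at B3LYP-D3(BJ)/def2-SVP in the gas phase that comes to 43.1 kcal/mol. It also shows a reaction energy in electronic energy between the minima at the two ends of the path at ωB97M-V/def2-TZVP//B3LYP-D3(BJ)/def2-SVP in the gas phase that comes to 49.4 kcal/mol. The products show a reaction energy in electronic energy between the separate, relaxed molecules of the two sides at ωB97M-V/def2-TZVP//B3LYP-D3(BJ)/def2-SVP in the gas phase that comes to 54.2 kcal/mol. The blind forecast of 21.0 kcal/mol for the reaction energy in electronic energy between the separate, relaxed molecules of the two sides at ωB97M-V/def2-TZVP//B3LYP-D3(BJ)/def2-SVP in the gas phase came out 33.2 kcal/mol too low.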